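`C[CH:5]=[N+:6]=[N-:3].C[C:8]#[C:2]C(F)F`

Exam question: what does putting an isopropyl group in place of a difluoromethyl group on C2 do to the addition of a diazo compound across an alkyne?

The single change between the two structures is that group on C2, and everything else stays as it is. The difluoromethyl member runs as `C[CH:5]=[N+:6]=[N-:3].C[C:8]#[C:2]C(F)F>>C[C@H:5]1[N:6]=[N:3][C:2](C(F)F)=[C:8]1C`, and the isopropyl member runs as `C[CH:5]=[N+:6]=[N-:3].CC(C)[C:2]#[C:8]C>>CC(C)[C:2]1=[C:8](C)[C@H:5](C)[N:6]=[N:3]1`. In each reaction two bonds form, C5-C8 and N3-C2. C2 is one of the two alkyne carbons that take a new bond, so the varied group is attached directly to a reacting atom. C8, the other alkyne carbon, carries a methyl group in both members, and so does C5 of the diazo partner.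

This leaves four questions open. How high is the barrier in each member? How do the two transition states compare, bond by bond? What charge sits on C2, on N3 and on C8? Where does each step end?

Start with the energies: the level is ωB97M-V/def2-TZVP//B3LYP-D3(BJ)/def2-SVP in the gas phase, the energies are given in electronic energy and a barrier is counted from the complex of the two partners, unless something else is named. For the barrier, going from the difluoromethyl member to the isopropyl member raises the barrier in electronic energy above the complex of the two partners at ωB97M-V/def2-TZVP//B3LYP-D3(BJ)/def2-SVP in the gas phase by 3.8 kcal/mol, from 17.0 kcal/mol to 20.8 kcal/mol. A second pair of barriers comes from the method that supplied the geometries. The difluoromethyl member has a 15.5 kcal/mol barrier in electronic energy above the complex of the two partners at B3LYP-D3(BJ)/def2-SVP in the gas phase for the difluoromethyl member. The isopropyl member shows an 18.9 kcal/mol barrier in electronic energy above the complex of the two partners at B3LYP-D3(BJ)/def2-SVP in the gas phase for the isopropyl member.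

Now the transition states, for which by bond order is meant the Wiberg bond order in the IAO basis, by charge the IAO charge, at B3LYP-D3(BJ)/def2-SVP. As for their position on the path, the transition state is early in both members. Take N3-C2 on the carbon that bears the changed group, then C5-C8 on the other alkyne carbon. At the transition state, the two members are about the same in the C5-C8 distance, the N3-C2 distance and the charge on C5, all at the transition state.

The charges on the atoms next to the change remain. On C2 itself, the charge on C2 at the transition state of the isopropyl member, -0.08 e, is more positive than that at the transition state of the difluoromethyl member, -0.14 e. N3 is the atom that bonds to C2, and here the charge on N3 at the transition state of the difluoromethyl member, -0.09 e, is more positive than that at the transition state of the isopropyl member, -0.12 e.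

Each step ends in a five-membered ring, `C[C:8]1=[C:2](C(F)F)[N:3]=[N:6][C@@H:5]1C` in one member and `C[C:8]1=[C:2](C(C)C)[N:3]=[N:6][C@H:5]1C` in the other. That ring has a double bond between N3 and N6, another between C2 and C8, and a saturated carbon at C5. Comparing the two ends of the path, the reaction energy in electronic energy between the minima at the two ends of the path at ωB97M-V/def2-TZVP//B3LYP-D3(BJ)/def2-SVP in the gas phase for the difluoromethyl member, -56.8 kcal/mol, is lower than that for the isopropyl member, -53.0 kcal/mol.

That leaves C8, the atom joined to C2 in the alkyne. In this pair, the charge on C8 at the transition state of the isopropyl member, -0.09 e, is more negative than that at the transition state of the difluoromethyl member, -0.03 e.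

Does the charge on C8 at the transition state go with the barrier in this pair?

In this pair the lower barrier in electronic energy above the complex of the two partners at ωB97M-V/def2-TZVP//B3LYP-D3(BJ)/def2-SVP in the gas phase goes with the less negative charge on C8 at the transition state.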